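A: The step reads `[Ni:5]([CH2:2][CH2:6]c1ccccc1/C=C/C(=O)c1c(=O)oc2ccccc2c1O)(<-[P:4](C1CCCCC1)(C1CCCCC1)C1CCCCC1)[Cl:1]>>[NiH:5]<-1(<-[CH2:2]=[CH:6]1c1ccccc1/C=C/C(=O)c1c(O)c2c(oc1=O)cccc2)(<-[P:4](C1CCCCC1)(C1CCCCC1)C1CCCCC1)[Cl:1]`. By the drawing, Ni5-H6 forms, and C6-H6 breaks; C6 joins Ni5 as part of the bound alkene.

B: What happens here is a beta-hydride elimination at nickel.

A: What sits on the metal?

B: In the starting complex Ni5 carries tricyclohexylphosphine and chloride. The drawing omits it, but at the start H6 and C6 are already held by Ni5, an agostic contact. The alkyl chain runs from Ni5 through C2 to C6, and C6 carries a benzene ring. A neighbouring ring carbon of that benzene bears an enone chain, and its carbonyl carbon is bonded to a hydroxycoumarin.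

A: And at the finish?

B: There Ni5 carries P4, Cl1 and the former H6, with C2-C6 held side-on. Energies and coordinates were computed with a neural network potential, OrbMol v2. The complex was taken as a singlet throughout.

A: The forecaster was given the structures, the type of step, the method and a remark on the start, but no number. The forecaster read the start as primed: no ligand had to leave and no site had to open, so the barrier was only the cost of stretching an already weakened bond. It took the nickel in this neutral alkyl to be electron-poor enough to hold its contact firmly. It saw room for the new hydride beside chloride, with little penalty from the tricyclohexylphosphine, and judged that this strong donor loosened Ni5-C2 enough to help that bond turn into a side-on hold. It reasoned that the aryl group on C6 would stabilise the growing alkene and the partial positive charge at the saddle point, trimming the barrier a little, while the enone and coumarin portion stayed a spectator. It pictured an early to mid-way saddle point on a flat surface, with the hydride nearly formed, and settled on a small barrier.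

B: What did the calculation find for the new bond?

A: At the outset Ni5-H6 is 1.61 Å, at the top 1.44 Å, at the finish 1.44 Å. For Ni5-H6 at the saddle point the forecast was 1.48 Å, 0.04 Å too long.

B: And the bond that breaks, with its surroundings?

A: C6-H6 is 1.23 Å at the outset. The saddle-point length of C6-H6 is left out, as the method fixes it less well. At the outset Ni5-C6 is 2.13 Å. The angle C6-H6-Ni5 is 96° at the outset.

B: How do the other bonds run along the path?

A: Ni5-C2 is 1.88 Å at the outset and 2.01 Å at the top. C2-C6 is 1.47 Å at the outset, 1.39 Å at the top and 1.36 Å at the finish. At the top Ni5-P4 is 2.22 Å; it is 2.29 Å at the outset and 2.17 Å at the finish. Ni5-Cl1 moves from 2.17 Å at the outset to 2.22 Å at the top and to 2.23 Å at the finish. At the start C2 stands across Ni5 from P4, at the end the former H6 from Cl1, and no rearranged form was examined.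

B: What does the climb cost?

A: OrbMol v2 imitates ωB97M-V/def2-TZVPD, and a small network trained at this level on similar steps corrected the electronic energies. The electronic energies hold no zero-point energy, and a hydrogen moves in this step. Gas-phase electronic energy is meant, counted from the starting minimum. The path needs a climb of 2.4 kcal/mol to the saddle point. The path was traced from a single starting conformer. The forecast of 5.0 kcal/mol for the barrier proved 2.6 kcal/mol too high.

B: And the two ends of the step?

A: End minus start is 0.2 kcal/mol, too little to call one the lower. In one direction, forward or back, the barrier is near the method's error.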